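The question is how the step `[CH2:9]=[S+:8][O-:7].FC(F)(F)[C:2]1=[CH:3]CCC1>>FC(F)(F)[C@@:2]12CCC[C@@H:3]1[O:7][S:8][CH2:9]2` runs along its path, where its transition state lies and how high that state stands.

At the reactant end stand two partners. The one, `[CH2:9]=[S+:8][O-:7]`, is an open chain of three heavy atoms: the methylene carbon C9 is doubly bonded to S8, and S8 is singly bonded to O7. S8 carries a formal positive charge and O7 a formal negative charge. The other, `FC(F)(F)[C:2]1=[CH:3]CCC1`, is a five-membered carbon ring with one double bond, between C2 and C3. C2 bears the trifluoromethyl group, C3 bears one hydrogen, and the other three ring atoms are methylene groups that take no part in the drawn changes. As drawn, from left to right, this step is a 1,3-dipolar cycloaddition of a sulfine (a thiocarbonyl oxide) to an alkene. The group on the reacting carbon of the ring sits under the dipole's middle atom, and the ring that holds the reacting double bond points away from that atom.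

The drawing fixes which atoms meet. Two bonds form: C9-C2 and O7-C3. C9-S8 drops to a single bond, and C2-C3 drops to a single bond. The drawn product is `FC(F)(F)[C@@:2]12CCC[C@@H:3]1[O:7][S:8][CH2:9]2`. A new five-membered ring runs through C2, C9, S8, O7 and C3, and it shares C2 and C3 with the old carbon ring. In that structure C2 has four carbon neighbours, among them C9 and the carbon of the trifluoromethyl group. C3 holds O7 and keeps its hydrogen. S8 links O7 and C9 by two single bonds, and neither S8 nor O7 carries a formal charge any more.

The path runs in one stage. Bond orders are Wiberg bond orders in the IAO basis. The level is B3LYP-D3(BJ)/def2-SVP in the gas phase and the energies are given in electronic energy, unless something else is named; a barrier is counted from the complex of the two partners.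

Where on the path does the transition state lie? The transition state lies at 45% of the stretch of the path in which the bonds change. How far have the bond changes come there? Judged by how far the bond changes have come at the transition state, 34% on average (under 40% early, over 60% late), the transition state is early; the per cent of the stretch says where it lies on the way, which is another measure. How high is the barrier? The calculation finds a 14.8 kcal/mol barrier in electronic energy above the complex of the two partners at B3LYP-D3(BJ)/def2-SVP in the gas phase. Beside it stands a 22.6 kcal/mol barrier in electronic energy above the complex of the two partners at ωB97M-V/def2-TZVP//B3LYP-D3(BJ)/def2-SVP in the gas phase.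

How long are C9-C2 and O7-C3 at the next point on the path, and what is the energy there? 51% into the stretch of the path in which the bonds change, the electronic energy at B3LYP-D3(BJ)/def2-SVP in the gas phase stands at 14.3 kcal/mol above the complex of the two partners; C9-C2 is 2.20 Å long (bond order 0.44), O7-C3 is 2.09 Å long (0.39). What do C9-C2 and O7-C3 show at a point further along? 98% into that stretch the energy stands at -27.1 kcal/mol; C9-C2 is 1.66 Å long (bond order 0.93), O7-C3 is 1.58 Å long (0.88).

At 98% of that stretch the path is not yet at its end: the energy there lies 12.4 kcal/mol above the minimum at the product end of the path. The step has a reaction energy of -39.5 kcal/mol in electronic energy between the minima at the two ends of the path at B3LYP-D3(BJ)/def2-SVP in the gas phase. The def2-SVP basis is too small for the bonds of oxidised sulfur. B3LYP-D3(BJ)/def2-SVP puts this step's reaction energy too low: on the same geometries ωB97M-V/def2-TZVP gives -34.6 kcal/mol.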